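Look at the two structures with me, and start where the forecaster started. On seeing `C[C:7](=[C:5]=O)[C@H:4](N)O` turn into `C/[C:7]([CH:5]=O)=[C:4](\N)O`, the forecaster thought of a hydrogen that walks along a chain of three carbons. H4 leaves C4, the carbon that carries the amino group and the hydroxyl group. It ends on C5, the carbon of the cumulated unit that bears the oxygen. C7, with its methyl group, lies between the two. You can read the bookkeeping off the drawing: C4-H4 breaks, C5-H4 forms, C4-C7 rises to a double bond, and C7-C5 drops to a single bond. The reacting atoms H4, C4, C7 and C5 close a ring of four atoms at the transition state.

What did the forecaster make of this? The forecaster reasoned that C5 would be eager to take up a hydrogen arriving with its electron pair. It reasoned that the lone pairs of the two heteroatoms on C4 would make H4 hydridic, so that the shift should get polar help. The forecaster argued that the product would be stabilised by donation from the amino and hydroxyl groups through the new double bond toward the aldehyde group. The step should therefore release energy, and the forecaster inferred that the saddle point would come early. On the lengths, the forecaster expected the breaking bond to be stretched only moderately and the forming bond to be still long. Against all this, the forecaster judged that the tight ring of the transfer would carry its own cost, with the angle at the migrating hydrogen expected to be bent. The forecaster concluded that the barrier should lie under that of an unassisted hydrocarbon shift and above that of a transfer through a wider ring.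

Now to the calculation, beginning with geometry. Where does H4 start? The optimised reactant has a C4-H4 distance of 1.12 Å at the reactant end of the path. At the saddle point you find a C4-H4 distance of 1.54 Å at the transition state. For this breaking bond, the forecast of 1.35 Å for C4-H4 is 0.19 Å shorter than the calculated value. And the other side of the hydrogen? There the structure shows a C5-H4 distance of 1.46 Å, on its way to a C5-H4 distance of 1.13 Å at the product end of the path. The blind forecast of 1.50 Å for C5-H4 at the transition state is 0.04 Å longer than the calculated value and counts as a hit. The saddle point is identified by a single imaginary frequency of 1027i cm-1, and of the stretching of the two forming and breaking bonds in the imaginary mode, C5-H4 makes up 52%.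

How high is the climb? A word on conventions before any energy: energies are given in electronic energy at ωB97M-V/def2-TZVP//B3LYP-D3(BJ)/def2-SVP in the gas phase, unless something else is named, and a barrier is counted from the minimum at the reactant end of the path. The result depends on the functional you ask. One of them yields a barrier of 34.5 kcal/mol in electronic energy above the minimum at the reactant end of the path at B3LYP-D3(BJ)/def2-SVP in the gas phase. Another yields a barrier of 42.5 kcal/mol in electronic energy above the minimum at the reactant end of the path at M06-2X/def2-TZVP//B3LYP-D3(BJ)/def2-SVP in the gas phase. The third functional brings you to a barrier of 40.8 kcal/mol in electronic energy above the minimum at the reactant end of the path at ωB97M-V/def2-TZVP//B3LYP-D3(BJ)/def2-SVP in the gas phase. Here the blind forecast of 38.0 kcal/mol for the barrier in electronic energy above the minimum at the reactant end of the path at ωB97M-V/def2-TZVP//B3LYP-D3(BJ)/def2-SVP in the gas phase lies 2.8 kcal/mol under the calculated value. On the far side of the saddle point the calculation arrives at a reaction energy in electronic energy between the minima at the two ends of the path at ωB97M-V/def2-TZVP//B3LYP-D3(BJ)/def2-SVP in the gas phase that comes to -17.0 kcal/mol.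

One question remains: how far along are the bonds when the molecule stands on the saddle point? You need a definition for that: by bond order is meant the Wiberg bond order in the IAO basis, by charge the IAO charge, at B3LYP-D3(BJ)/def2-SVP. The hydrogen is shared, with a C4-H4 bond order of 0.39 at the transition state and a C5-H4 bond order of 0.41. In terms of progress, C4-H4 has made 58% of its change in bond order, and C5-H4 has made 47% of its change in bond order. The carbon skeleton shows a C4-C7 bond order of 1.02 and a C7-C5 bond order of 1.51. The overall measure is that on average the two forming and breaking bonds stand at 52% of their change in bond order, accompanied by a synchronicity of 0.90 at the transition state. As to where the saddle point sits on the path, the blind forecast that the transition state would be early does not hold: this is a central transition state.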